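Before any number is trusted, what do the structures themselves say? In the reactant `C[N:8]([C:3](N)=O)[CH:9](C)C`, N8 carries three groups: a methyl group, the carbonyl carbon C3, which also holds an amino group and the oxygen, and C9. C9 in turn bears two methyl groups and H9. In the product `C[N@H+:8]([C:3](N)=O)[C-:9](C)C`, the former H9 sits on N8, which is now drawn with a positive formal charge, and C9 is drawn with a negative one. Two bonds change as drawn: C9-H9 breaks and N8-H9 forms. N8 and C9 are joined to each other throughout, so the hydrogen moves between direct neighbours. At the saddle point the reacting atoms H9, N8 and C9 form a ring of three atoms.

How high is the climb to that saddle point, and how much of it is given back on the product side? To ask this, a convention has to be fixed, and what follows is electronic energy at B3LYP-D3(BJ)/def2-SVP in the gas phase wherever nothing else is named, with each barrier counted from the minimum at the reactant end of the path. On its own geometries the calculation gives a barrier of 89.3 kcal/mol in electronic energy above the minimum at the reactant end of the path at B3LYP-D3(BJ)/def2-SVP in the gas phase. For the step from end to end it gives a reaction energy of 72.1 kcal/mol in electronic energy between the minima at the two ends of the path at B3LYP-D3(BJ)/def2-SVP in the gas phase.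

A sceptic asks next what belongs to the dispersion term alone. Here at B3LYP-D3(BJ)/def2-SVP, in electronic energy, the D3(BJ) dispersion term moves the barrier, counted from the minimum at the reactant end of the path, by 0.7 kcal/mol, which counts as about the same. With that term taken away, the calculation gives a reaction energy of 73.5 kcal/mol in electronic energy between the minima at the two ends of the path at B3LYP/def2-SVP//B3LYP-D3(BJ)/def2-SVP in the gas phase.

What happens when functional and basis set are both exchanged? As the calculation has it, going from B3LYP-D3(BJ)/def2-SVP to M06-2X/def2-TZVP//B3LYP-D3(BJ)/def2-SVP, in electronic energy in the gas phase, moves the barrier, counted from the minimum at the reactant end of the path, by 0.1 kcal/mol, which counts as about the same. The ends of the path then stand apart by a reaction energy of 71.4 kcal/mol in electronic energy between the minima at the two ends of the path at M06-2X/def2-TZVP//B3LYP-D3(BJ)/def2-SVP in the gas phase.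

And the remaining functional? Again, going from B3LYP-D3(BJ)/def2-SVP to ωB97M-V/def2-TZVP//B3LYP-D3(BJ)/def2-SVP, in electronic energy in the gas phase, moves the barrier, counted from the minimum at the reactant end of the path, by 0.1 kcal/mol, which counts as about the same. For the two ends the calculation gives a reaction energy of 71.4 kcal/mol in electronic energy between the minima at the two ends of the path at ωB97M-V/def2-TZVP//B3LYP-D3(BJ)/def2-SVP in the gas phase.

What do the four barriers look like side by side? The calculation finds that with the saddle point and the minima on both sides kept as optimised at B3LYP-D3(BJ)/def2-SVP, the barrier in electronic energy above the minimum at the reactant end of the path in the gas phase comes to 90.0 kcal/mol at B3LYP/def2-SVP, 89.5 kcal/mol at M06-2X/def2-TZVP, 89.4 kcal/mol at ωB97M-V/def2-TZVP and 89.3 kcal/mol at B3LYP-D3(BJ)/def2-SVP.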